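What is attached to the atoms that change in this step, and which bonds are new?

Start with the groups at the reacting atoms, as drawn in `COC[C@@H:8]1[CH:9]=[CH:4][C:7]1=O>>COC/[CH:8]=[CH:9]/[CH:4]=[C:7]=O`. The step drawn here, read from left to right, is an electrocyclic ring opening of a cyclobutenone to a vinylketene. On the left stands `COC[C@@H:8]1[CH:9]=[CH:4][C:7]1=O`, a four-membered ring. C7 is its carbonyl carbon, with a double bond to oxygen, and is joined to C8 and C4. C8 is a stereocentre bearing one hydrogen and a methoxymethyl group, a methylene linked to the oxygen of a methoxy group. C9 and C4 bear one hydrogen each and share the ring's carbon-carbon double bond. On the right stands `COC/[CH:8]=[CH:9]/[CH:4]=[C:7]=O`, an open chain with the methoxymethyl group on C8 at one end and the carbonyl oxygen on C7 at the other. C7-C8 breaks, and the ring opens there. C9-C8 rises to a double bond. C7-C4 rises to a double bond as well. C4-C9 drops to a single bond. C8 is no longer a stereocentre.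

A reaction energy is the difference between the reactant and the product, each at its lowest located minimum; both levels are run on one set of geometries, from B3LYP-D3(BJ)/def2-SVP; the comparison is of electronic energies in the gas phase. For this step the calculation gives a reaction energy of -5.7 kcal/mol at M06-2X/def2-TZVP and of -2.9 kcal/mol at ωB97M-V/def2-TZVP: the reaction energy shifts by +2.8 kcal/mol. Within the class, over 919 counted steps, the same change of level shifts the reaction energy by +2.5 kcal/mol in the median, by +2.0 kcal/mol to +3.1 kcal/mol in eight of ten; this step is among those counted and lies inside that span. As to a further step of the class, the reaction energy at ωB97M-V/def2-TZVP is estimated as the one at M06-2X/def2-TZVP plus 2.5 kcal/mol; 0.6 kcal/mol is the margin (how far that span reaches from its median); that margin is on the change of level alone. On this step: -5.7 kcal/mol plus 2.5 kcal/mol gives -3.2 kcal/mol; at ωB97M-V/def2-TZVP the calculation gives -2.9 kcal/mol, a gap of 0.3 kcal/mol, inside the margin.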